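What is the barrier of the step below, and which different numbers can be quoted for its one saddle point?

The step is `[cH:1]1c(=O)[nH]c2c(ccc(c2)CNC(=O)C[C@@H](C)c2c(F)cccc2F)[n:7]1.C[CH2:8][Br:5]>>c12[nH]c(=O)[cH:1][n+:7]([CH2:8]C)c1ccc(CNC(=O)C[C@@H](C)c1c(cccc1F)F)c2.[Br-:5]`. In the substrate, N7 is a ring nitrogen with C1, a ring carbon bearing hydrogen, as one neighbour, and C1 stands next to the ring carbonyl group. The amide side chain with its difluorophenyl group stands on the other ring of the fused pair. In the bromoethane, C8 is a methylene carbon bearing a methyl group and Br5. In the product, N7 bears the ethyl group and a formal positive charge, and Br5 is a bromide ion: N7-C8 forms and C8-Br5 breaks. What happens here is a substitution of halide by the ring nitrogen of a pyridine-type ring.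

How high is the saddle point, in which kind of energy, and counted from what? For the answer, the measure is gas-phase electronic energy, from the separated molecules, save where noted. Behind both energies and geometries stands OrbMol v2, a neural network potential. This step has a 32.8 kcal/mol barrier in electronic energy above the separated molecules. The path began from a single initial conformer.

Next comes the kind of energy. The treatment of low modes after Grimme gives each vibration an entropy between that of a harmonic oscillator and that of a free rotor, the softer the vibration the closer to the rotor, while zero-point energy and enthalpy stay harmonic. In the calculation, free energy (Grimme's treatment of low modes, at 298 K and 1 atm) in place of electronic energy lifts the barrier measured from the separated molecules by 14.1 kcal/mol. The step then has a 46.9 kcal/mol barrier in free energy above the separate molecules.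

From where is the barrier counted? Two partners offer two zeros: the separate molecules, or the pair that they form. The electronic barrier is 3.3 kcal/mol higher from the partners' complex than from the isolated molecules. The second count gives the step a 36.1 kcal/mol barrier in electronic energy above the complex of the two partners. Beside it stands a 38.2 kcal/mol barrier in free energy above the two partners' complex. The potential was built to copy ωB97M-V/def2-TZVPD.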